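Question: what does the step `C/[N:7]=[N+:1](\C)[N-:8]C(=O)C(F)(F)F.C/[CH:4]=[CH:5]/[N+](=O)[O-]>>C[N:7]1[N:1](C)[N:8](C(=O)C(F)(F)F)[C@@H:5]([N+](=O)[O-])[C@@H:4]1C` do to its two molecules, bond by bond?

As drawn, from left to right, this step is a 1,3-dipolar cycloaddition of an azimine to an alkene.

In the azimine the three nitrogens run N7, N1, N8. N7 is the doubly bonded end and carries a methyl group. N1 is the middle atom and carries the second methyl group and the formal positive charge. N8 is the other end; it carries the formal negative charge and a trifluoroacetyl group, whose carbonyl carbon is bonded directly to N8. The trifluoromethyl group stands on that carbonyl carbon. The alkene has C4 and C5 as its double-bonded atoms: C4 carries a methyl group and one hydrogen, C5 a nitro group and one hydrogen, and the drawing puts the methyl and nitro groups on opposite sides of the double bond.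

The product is one molecule with a five-membered ring of three nitrogens and two carbons. N7-C4 is a new bond, between the methyl-bearing end of the azimine and the methyl-bearing carbon of the alkene. N8-C5 is the other new bond, between the acylated end of the azimine and the nitro-bearing carbon. N7-N1 drops to a single bond, and C4-C5 drops to a single bond. The formal charges on N1 and N8 are gone on the product side. C4 and C5 are drawn as stereocentres in the product.

The class is one in which two molecules become one; for both reaction energies the reactant side's energy is taken off the product side's: a difference between the separate, relaxed molecules of the two sides; a single level serves throughout, B3LYP-D3(BJ)/def2-SVP in the gas phase, for geometries and harmonic frequencies too. A correction of +4.7 kcal/mol leads from this step's reaction energy of -47.7 kcal/mol in electronic energy to -43.0 kcal/mol with zero-point energy. Every vibration keeps some energy even at absolute zero, its zero-point energy; two molecules end as one, so free motion has turned into further vibrations, and the product side holds more zero-point energy. Class aside, over 22,029 computed steps in which two molecules become one, none larger than 28 non-hydrogen atoms, the corrections centre on a median of +4.5 kcal/mol, with four in five between +3.4 kcal/mol and +5.6 kcal/mol; for a similar step of a class not counted here: add 4.5 kcal/mol to its electronic reaction energy; margin 1.1 kcal/mol. That count is mostly of cycloadditions, though, and a whole class of any kind can lie outside its margin. In this one class 232 steps are counted: median correction +4.6 kcal/mol, four fifths of them between +4.2 kcal/mol and +5.1 kcal/mol; this step lies inside that range. To estimate the reaction energy with zero-point energy of a further step of this class, add 4.6 kcal/mol to its electronic reaction energy and allow 0.5 kcal/mol, that range's farthest reach from its median; both margins are on the correction between the two kinds of energy, neither on the level's own error. The coarser rule, worked on this step, gives -43.2 kcal/mol where the calculation has -43.0 kcal/mol: 0.2 kcal/mol apart, inside the coarser rule's margin of 1.1 kcal/mol. Worked with the class's median, -47.7 kcal/mol plus 4.6 kcal/mol comes to -43.1 kcal/mol, 0.1 kcal/mol from the computed -43.0 kcal/mol, inside the class's margin of 0.5 kcal/mol; the nearer estimate is the class's.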